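`[CH2:1]=[NH+:5][CH2-:6].CC(C)C[CH:7]=[CH2:9]`

Start with what sits on the reacting atoms. The dipole is the same in all four members, `[CH2:1]=[NH+:5][CH2-:6]`: C1 and C6 are bare methylene ends, N5 between them carries one hydrogen and the formal plus charge, and the formal minus charge stands on C6. The alkene partner always ends in a bare methylene too, C9, and its other carbon, C7, carries one hydrogen and one group. Take the isobutyl member as the worked case, with the partner `CC(C)C[CH:7]=[CH2:9]` and the whole reaction `[CH2:1]=[NH+:5][CH2-:6].CC(C)C[CH:7]=[CH2:9]>>CC(C)C[C@H:7]1[CH2:6][NH:5][CH2:1][CH2:9]1`.

Reading the bonds off that drawing: two bonds form, C1-C9 and C6-C7. C1-N5 drops to a single bond, and so does C9-C7. The drawn product is `CC(C)C[C@@H:7]1[CH2:9][CH2:1][NH:5][CH2:6]1`, a saturated ring of five atoms, namely C1, N5, C6, C7 and C9, with N5 as a neutral ring nitrogen that keeps its hydrogen. At the transition state the reacting atoms form a ring of five atoms in each member. The group stays on C7 throughout. In the product it sits on the ring carbon joined to C6 and C9, and C6 in turn is joined to N5.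

What differs, then, is one group on one alkene carbon, the carbon that bonds to C6. C9 carries only hydrogens in every member. Two groupings are plain from the drawings. The first has a saturated carbon chain on C7, with a methylene carbon as the attached atom: the isobutyl member above, and the propyl member with `[CH2:9]=[CH:7]CCC`. The branch in the isobutyl group stands at the second carbon out from C7, and the propyl chain has no branch. The second grouping has a heteroatom directly on C7. In the acetyl(methyl)amino member, `[CH2:9]=[CH:7]N(C)C(C)=O`, that atom is a nitrogen bearing a methyl group and an acetyl group. In the methoxycarbonyloxy member, `[CH2:9]=[CH:7]OC(=O)OC`, it is an oxygen bearing a carbonyl carbon, which in turn carries a methoxy group. Both groups of this second kind place a carbonyl carbon two bonds from C7.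

What would a forecaster make of this from the drawings alone? The forecaster mistakenly reasoned that C6 would act as the nucleophilic end of the dipole and C1 as the electrophilic end, though the two ends are equivalent by resonance. It argued that a nitrogen or oxygen on C7 would push electron density onto C9, which should suit that supposed polarity. The forecaster reasoned that the nitrogen of the acetyl(methyl)amino member would be the stronger donor, and that its carbonyl oxygen would gain from a close contact with the charged nitrogen of the dipole. It expected that this member would have the lowest barrier. The forecaster judged that the methoxycarbonyloxy member would come second, because its oxygen should be a weaker donor with the carbonate pulling on it. The two alkyl members were thought to lack both the polarization and the contact. The forecaster expected that propyl would come next and that isobutyl would have the highest barrier, because the branch should hinder the approach.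

For the energies, here the level is ωB97M-V/def2-TZVP//B3LYP-D3(BJ)/def2-SVP in the gas phase, energies are told in electronic energy and a barrier is measured from the separated molecules, save where something else is named.

The blind forecast that the barriers would rise in the order the acetyl(methyl)amino member, the methoxycarbonyloxy member, the propyl member and the isobutyl member does not hold: in rising order of the barrier in electronic energy above the separated molecules at ωB97M-V/def2-TZVP//B3LYP-D3(BJ)/def2-SVP in the gas phase: the methoxycarbonyloxy member, -0.1 kcal/mol; the isobutyl member, 1.1 kcal/mol, and the propyl member, 1.2 kcal/mol, about the same; the acetyl(methyl)amino member, 2.9 kcal/mol.

The four barriers span a range of 3.0 kcal/mol between the lowest and the highest value of the barrier in electronic energy above the separated molecules at ωB97M-V/def2-TZVP//B3LYP-D3(BJ)/def2-SVP in the gas phase in the series.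

Now the reaction energies, taken across the four partners. In rising order of the reaction energy in electronic energy between the separate, relaxed molecules of the two sides at ωB97M-V/def2-TZVP//B3LYP-D3(BJ)/def2-SVP in the gas phase: the methoxycarbonyloxy member, -74.3 kcal/mol; the propyl member, -72.4 kcal/mol, and the isobutyl member, -72.0 kcal/mol, about the same; the acetyl(methyl)amino member, -68.7 kcal/mol.

Does the reaction energy go along with the barrier here?

Among the four members, in every pair that differs in both, the lower barrier in electronic energy above the separated molecules at ωB97M-V/def2-TZVP//B3LYP-D3(BJ)/def2-SVP in the gas phase goes with the lower reaction energy between the separate, relaxed molecules of the two sides.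

Next, the two forming bonds at the saddle point. For these, bond orders are Wiberg bond orders in the IAO basis, at B3LYP-D3(BJ)/def2-SVP. The transition state is early in all four members.

Going through the chain members, on average the two forming bonds stand at 22% of their change in bond order at the transition state of the isobutyl member, and on average the two forming bonds stand at 22% of their change in bond order at the transition state of the propyl member. Among the members with a heteroatom on C7, on average the two forming bonds stand at 23% of their change in bond order at the transition state of the methoxycarbonyloxy member. The acetyl(methyl)amino partner is worth splitting by bond: C1-C9 stands at 26% of its change in bond order at the transition state of the acetyl(methyl)amino member, and C6-C7 stands at 24% of its change in bond order. C1-C9 and C6-C7 are about equally far along at the transition state of the acetyl(methyl)amino member.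

How evenly do the two bonds change? The chain members come with a synchronicity of 1.00 at the transition state of the isobutyl member and a synchronicity of 1.00 at the transition state of the propyl member. The optimised structures of the heteroatom members carry a synchronicity of 0.99 at the transition state of the methoxycarbonyloxy member and a synchronicity of 0.95 at the transition state of the acetyl(methyl)amino member.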